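In `C1CCC(/[CH:6]=[CH:2]\[CH2:4][SiH3:3])C1>>C1CCC([C@H:6]([SiH3:3])[CH:2]=[CH2:4])C1`, the bond Si3-C6 forms and the bond Si3-C4 breaks. The silyl group leaves the methylene carbon C4 and settles on C6, the alkene carbon that bears the ring. C2 lies between them and keeps both its carbon neighbours. C2-C6 drops to a single bond, and C4-C2 rises to a double bond. C4 thereby ends as the terminal methylene of a vinyl group, and C6 ends with silicon, hydrogen, the ring and C2 around it. The ring of five carbons stands unchanged on both sides of the arrow. The step drawn here, read from left to right, is a 1,3-silyl shift of an allylsilane.

How high does the path climb between these two structures? How much does that height depend on the kind of energy in which it is quoted? And where does the path end, measured against its start?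

A number for the saddle point requires a convention: barriers are counted from the reactant at its lowest located minimum; unless something else is named they are given in electronic energy, in the gas phase, at ωB97M-V/def2-TZVP//B3LYP-D3(BJ)/def2-SVP. On that footing the calculation gives a barrier of 49.6 kcal/mol in electronic energy above the reactant at its lowest located minimum at ωB97M-V/def2-TZVP//B3LYP-D3(BJ)/def2-SVP in the gas phase. Zero-point energy is the vibrational energy that a molecule retains even in its lowest vibrational state. With this term in place, the saddle point stands at a barrier of 48.4 kcal/mol in electronic energy with zero-point energy above the reactant at its lowest located minimum at ωB97M-V/def2-TZVP//B3LYP-D3(BJ)/def2-SVP in the gas phase. Going from electronic energy to electronic energy with zero-point energy at B3LYP-D3(BJ)/def2-SVP in the gas phase lowers the barrier, counted from the reactant at its lowest located minimum, by 1.2 kcal/mol.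

Next the calculation arrives at a barrier of 48.0 kcal/mol in enthalpy above the reactant at its lowest located minimum at ωB97M-V/def2-TZVP//B3LYP-D3(BJ)/def2-SVP in the gas phase. Going from electronic energy to enthalpy at B3LYP-D3(BJ)/def2-SVP in the gas phase lowers the barrier, counted from the reactant at its lowest located minimum, by 1.6 kcal/mol.

The harmonic treatment of the vibrations leads on to a barrier of 50.0 kcal/mol in free energy (harmonic, 1 atm) above the reactant at its lowest located minimum at ωB97M-V/def2-TZVP//B3LYP-D3(BJ)/def2-SVP in the gas phase. Going from electronic energy to free energy (harmonic, 1 atm) at B3LYP-D3(BJ)/def2-SVP in the gas phase moves the barrier, counted from the reactant at its lowest located minimum, by 0.4 kcal/mol, which counts as about the same. What becomes of this figure when the low modes are handled differently? The computed value is then a barrier of 49.3 kcal/mol in free energy (low modes after Grimme, 1 atm) above the reactant at its lowest located minimum at ωB97M-V/def2-TZVP//B3LYP-D3(BJ)/def2-SVP in the gas phase. Going from electronic energy to free energy (low modes after Grimme, 1 atm) at B3LYP-D3(BJ)/def2-SVP in the gas phase moves the barrier, counted from the reactant at its lowest located minimum, by 0.3 kcal/mol, which counts as about the same.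

One variable remains, the standard state. Which figure belongs to the other standard state, for each treatment of the low modes? The harmonic treatment comes to a barrier of 50.0 kcal/mol in free energy (harmonic, 1 M) above the reactant at its lowest located minimum at ωB97M-V/def2-TZVP//B3LYP-D3(BJ)/def2-SVP in the gas phase, and the treatment after Grimme comes to a barrier of 49.3 kcal/mol in free energy (low modes after Grimme, 1 M) above the reactant at its lowest located minimum at ωB97M-V/def2-TZVP//B3LYP-D3(BJ)/def2-SVP in the gas phase. Going from electronic energy to free energy (harmonic, 1 M) at B3LYP-D3(BJ)/def2-SVP in the gas phase moves the barrier, counted from the reactant at its lowest located minimum, by 0.4 kcal/mol, which counts as about the same. Going from electronic energy to free energy (low modes after Grimme, 1 M) at B3LYP-D3(BJ)/def2-SVP in the gas phase moves the barrier, counted from the reactant at its lowest located minimum, by 0.3 kcal/mol, which counts as about the same.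

Finally, where does the step lead? The step ends with a 3.7 kcal/mol reaction energy in electronic energy between the minima at the two ends of the path at B3LYP-D3(BJ)/def2-SVP in the gas phase. The path closes with a 3.1 kcal/mol reaction energy in electronic energy between the minima at the two ends of the path at ωB97M-V/def2-TZVP//B3LYP-D3(BJ)/def2-SVP in the gas phase.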